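Which groups sit on the reacting atoms of these two molecules? The labelled structures as drawn hold the answer: `Fc1cccc([N:4]=[N+:3]=[N-:7])c1.C[C:6]1=[CH:1]C1>>C[C@:6]12C[C@H:1]1[N:7]=[N:3][N:4]2c1cccc(F)c1`.

The step drawn here, read from left to right, is a 1,3-dipolar cycloaddition of an azide to an alkene.

What does the azide carry? Its three nitrogen atoms form a chain, N4, N3 and N7. N4 carries a benzene ring, and that ring bears a fluorine atom in the meta position relative to N4. The middle atom, N3, carries the formal positive charge. The terminal atom, N7, carries the formal negative charge and bears no further group.

What does the alkene carry? The molecule is a methylcyclopropene. Its double bond, C6-C1, lies inside a three-membered ring, and the third member of that ring is a methylene carbon joined to both C6 and C1. C6 carries a methyl group and no hydrogen. C1 carries one hydrogen.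

Which atoms meet? As drawn, the nitrogen with the aromatic ring meets the carbon with the methyl group, and the terminal nitrogen meets the carbon with the hydrogen. Two bonds form: N4-C6 and N7-C1.

What becomes of the bonds already present? N4-N3 drops to a single bond. C6-C1 drops to a single bond and stays within the three-membered ring. N7-N3 is drawn as a double bond on both sides of the arrow.

What is new in the product? A five-membered ring of N4, N3, N7, C1 and C6 now shares the edge C6-C1 with the three-membered ring. No formal charge remains on the nitrogen atoms. C6 now bears N4 beside its methyl group, and C1 bears N7 beside its hydrogen. N4 keeps its aromatic ring and has three single bonds. The drawing fixes the configuration at C6 and C1.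

In this class two molecules meet at the saddle point; level, geometries and harmonic frequencies: B3LYP-D3(BJ)/def2-SVP; ideal gases, 298.15 K, 1 atm each; barriers count from the separated molecules. From electronic to Gibbs free energy a barrier adds three changes: zero-point energy, thermal enthalpy, and entropy times minus the temperature. A correction of +12.9 kcal/mol leads from 9.2 kcal/mol in electronic energy to 22.1 kcal/mol in free energy. The entropy term alone comes to +12.6 kcal/mol: at the saddle point two molecules move as one unit, and free motion has turned into vibration. Four in five of 470 counted reactions of the class show a correction from +12.9 kcal/mol to +15.1 kcal/mol, median +13.9 kcal/mol; here it lies at the lower end of that range. For a further reaction of the class: its electronic barrier plus 13.9 kcal/mol, margin 1.2 kcal/mol: enough in at least four of five counted reactions. For this reaction the sum is 23.1 kcal/mol, the computed barrier 22.1 kcal/mol: a gap of 1.0 kcal/mol, inside the margin.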